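Shown these structures, a forecaster's first thought would be that the atoms can close a ring and swap their bonds in a single move. The drawing in question is `CO[B:1](OC)[CH2:3][C:5]#[C:6]C.[CH2:2]=[O:8]>>CO[B:1](OC)[O:8][CH2:2][C:6](C)=[C:5]=[CH2:3]`. The step drawn here, read from left to right, is a propargylboration of an aldehyde, in which the far end of the triple bond takes the carbonyl carbon over a ring of six. Partner A is `C[C:6]#[C:5][CH2:3][B:1](OC)OC`, which bears B1, C3, C5 and C6, and partner B is `[CH2:2]=[O:8]`, which bears C2 and O8.

Reading the left side, B1 carries two methoxy groups and the methylene C3, C3 is joined to C5, and C6 at the far end of the triple bond carries a methyl group. On the right side, B1 carries O8, O8 is joined to C2, and C2 is joined to C6. Two bonds form, C6-C2 and B1-O8, and C3-B1 breaks. C5-C3 rises to a double bond, O8-C2 drops to a single bond, and C6-C5 goes from a triple to a double bond.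

The forecaster reasoned that the two methoxy groups would donate lone-pair density into the empty orbital on B1. That donation should weaken boron as a Lewis acid and should make the first contact with O8 less favourable than on a dialkyl borane. The forecaster reasoned that this would raise the barrier. The forecaster also reasoned that formaldehyde would be the smallest and most electrophilic aldehyde, and that this would lower the barrier. The forecaster judged that the balance of these two effects would fix the height of the barrier.

The forecaster argued that the Lewis acid-base contact would organise the ring, so that B1-O8 should be well advanced at the transition state. C3-B1 should be stretched at that point but still present. The forecaster concluded that bond making and bond breaking would stand at comparable stages, and that the transition state should sit centrally along the path.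

Now the calculation, one question at a time. Unless something else is named, an energy here is an electronic energy at M06-2X/def2-TZVP on geometries from B3LYP-D3(BJ)/def2-SVP in the gas phase, and a barrier is counted from the separated molecules. How many stages does the step have? The path has a single stage, and the saddle point carries a single imaginary frequency of 209i cm-1.

How high is the step? The calculation gives a barrier in electronic energy above the separated molecules at M06-2X/def2-TZVP//B3LYP-D3(BJ)/def2-SVP in the gas phase that comes to 2.6 kcal/mol. The blind forecast of 22.0 kcal/mol for the barrier in electronic energy above the separated molecules at M06-2X/def2-TZVP//B3LYP-D3(BJ)/def2-SVP in the gas phase lies 19.4 kcal/mol over the calculated value. Across the whole step comes a reaction energy in electronic energy between the separate, relaxed molecules of the two sides at M06-2X/def2-TZVP//B3LYP-D3(BJ)/def2-SVP in the gas phase that comes to -49.1 kcal/mol.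

What does each partner spend to reach the shape of the saddle point? The electronic distortion energy of partner A at B3LYP-D3(BJ)/def2-SVP in the gas phase, 32.9 kcal/mol, is larger than that of partner B, 6.1 kcal/mol. Set against that cost stands an electronic interaction energy of -39.2 kcal/mol between the two distorted partners at the transition state at B3LYP-D3(BJ)/def2-SVP in the gas phase. Which pair of frontier orbitals stands closer? Here the gap from the HOMO of partner B to the LUMO of partner A at B3LYP-D3(BJ)/def2-SVP, 8.6 eV, is larger than the gap from the HOMO of partner A to the LUMO of partner B at B3LYP-D3(BJ)/def2-SVP, 5.0 eV.

Now the ring itself, bond by bond. The product end of the path has B1-O8 measuring 1.37 Å at the product end of the path, and the optimised ring has B1-O8 measuring 1.61 Å at the transition state. The forecast of 1.65 Å for B1-O8 is 0.04 Å longer than the calculated value and counts as a hit. The other bond on boron starts with C3-B1 measuring 1.60 Å at the reactant end of the path, and the optimised ring has C3-B1 measuring 1.72 Å at the transition state. The forecast of 1.85 Å for C3-B1 is 0.13 Å longer than the calculated value and counts as a hit. The new carbon-carbon contact comes in with C6-C2 measuring 2.28 Å, and the product end of the path has C6-C2 measuring 1.52 Å at the product end of the path.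

How far has each bond come by that point? By bond order is meant the Wiberg bond order in the IAO basis, by charge the IAO charge, at B3LYP-D3(BJ)/def2-SVP. The ring shows B1-O8 with a bond order of 0.62 at the transition state, C3-B1 with a bond order of 0.71 and C6-C2 with a bond order of 0.25. B1-O8 has made 56% of its change in bond order, while C6-C2 has made 24% of its change in bond order. C3-B1 has made 23% of its change in bond order. On average the three forming and breaking bonds stand at 35% of their change in bond order. The motion across the saddle point has its own account: C6-C2 makes up 80% of the stretching of the three forming and breaking bonds in the imaginary mode. Concerning the place of the saddle point on the path, the blind forecast that the transition state would be central does not hold: the transition state is early.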